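In the drawing `[H]/N=[C-:2]/[N+:9](=[N:8]/C)[CH3:5]>>[H]/N=[C:2](/[N:9]=[N:8]/C)[CH3:5]`, two methyl groups stand on neighbouring nitrogens: the methyl carbon C5 sits on N9, which carries the formal positive charge, and a second methyl group sits on N8, while C2, bonded to N9, carries the formal negative charge. This step is classed by the bonds that change in it: a carbon-carbon bond forms and a carbon-nitrogen bond breaks; the other members are steps that start from one molecule, taken from a public data set and computed anew, that share this pattern. Of a structure only the changing bonds, and which of them have an atom in common, decide on membership; 10 non-hydrogen atoms is the largest member's size.

The reactant is one open chain with no ring anywhere in it, and its two opposite formal charges stand on adjacent atoms. At one end of the chain is a nitrogen bearing a single hydrogen, joined by a double bond to C2. C2 has no hydrogen and just two neighbours, that nitrogen and N9. N9 has three neighbours: C2 and C5 through single bonds, and N8 through a double bond. The reacting atoms are C5 and the two charged atoms it bridges in the step. C5-N9 breaks and C5-C2 forms, with C5 the atom common to both bonds, and the methyl group passes from a nitrogen to the carbon next to it. What is new in the product is the methyl group on C2, now a neutral carbon with three neighbours; N9 now bears no methyl group and no charge, and the molecule has no formal charges.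

Geometries from B3LYP-D3(BJ)/def2-SVP; on them electronic energies in the gas phase, barriers from the minimum at the reactant end of the path. 29.6 kcal/mol at B3LYP/def2-SVP, 29.7 kcal/mol at B3LYP-D3(BJ)/def2-SVP: this step's barrier moves by +0.1 kcal/mol between the two. The 155 steps of its class computed alike show +0.3 kcal/mol in the median for that change, eight of ten between -0.3 kcal/mol and +0.8 kcal/mol: this step lies inside that span. A small median move, +0.3 kcal/mol: the allowance is what to mind; for a next step of this class computed alike, add the class's median to its barrier at B3LYP/def2-SVP and allow 0.6 kcal/mol either way for the barrier at B3LYP-D3(BJ)/def2-SVP: of the steps counted, eight of ten or more bear that out. With nothing added this step's barriers at B3LYP/def2-SVP and at B3LYP-D3(BJ)/def2-SVP lie 0.1 kcal/mol apart; adding the median gives 29.9 kcal/mol and leaves 0.2 kcal/mol: within the allowance; for this one step adding the median widens the miss. This step is one of the 155 steps counted.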